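In `C[CH:2]([C:6](=O)O)[C:3](=O)[O:8]O` the carbon C2 carries a methyl group, one hydrogen and two carbonyl carbons. One of them, C6, belongs to a carboxylic acid group. The other, C3, belongs to a peroxy acid group, in which C3 is bonded to O8 and O8 to a further oxygen that bears hydrogen. The products are `C[CH:2]=[C:3]=O` and `O=[C:6](O)[O:8]O`. Reading the two sides against each other gives the changes: C2-C6 breaks, C3-O8 breaks, and C6-O8 forms, so that the hydroperoxy group passes from C3 to C6 and leaves with the carboxyl carbon. The bond C2-C3 rises to a double bond, and C3 then stands between two double bonds. The atoms C2, C3, O8 and C6 are linked in a closed chain by these four bonds, and at the saddle point the reacting atoms form a ring of four atoms.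

Two bonds break and one bond forms in a single step. How high is the barrier of such a step? What does the number become when other levels are applied as single points to the stationary points already optimised? The convention comes before any energy: the level is B3LYP-D3(BJ)/def2-SVP in the gas phase and the energies are given in electronic energy, unless something else is named; a barrier is counted from the minimum at the reactant end of the path.

For the climb to the saddle point, the barrier in electronic energy above the minimum at the reactant end of the path in the gas phase, always with the saddle point and the minima on both sides as optimised at B3LYP-D3(BJ)/def2-SVP, comes to 66.4 kcal/mol at B3LYP-D3(BJ)/def2-SVP, 66.9 kcal/mol at B3LYP/def2-SVP and 65.3 kcal/mol at M06-2X/def2-TZVP.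

The energy of the product side is the next question. On the geometry's own level the step has a reaction energy in electronic energy between the minima at the two ends of the path at B3LYP-D3(BJ)/def2-SVP in the gas phase that comes to 30.6 kcal/mol. The single points at the second level yield a reaction energy in electronic energy between the minima at the two ends of the path at B3LYP/def2-SVP//B3LYP-D3(BJ)/def2-SVP in the gas phase that comes to 29.9 kcal/mol. Those at the third level yield a reaction energy in electronic energy between the minima at the two ends of the path at M06-2X/def2-TZVP//B3LYP-D3(BJ)/def2-SVP in the gas phase that comes to 30.1 kcal/mol.

What remains is how each barrier stands against that of the geometry's own level, in the same order of levels. For the second level, going from B3LYP-D3(BJ)/def2-SVP to B3LYP/def2-SVP//B3LYP-D3(BJ)/def2-SVP, in electronic energy in the gas phase, moves the barrier, counted from the minimum at the reactant end of the path, by 0.4 kcal/mol, which counts as about the same. For the third level, going from B3LYP-D3(BJ)/def2-SVP to M06-2X/def2-TZVP//B3LYP-D3(BJ)/def2-SVP, in electronic energy in the gas phase, lowers the barrier, counted from the minimum at the reactant end of the path, by 1.1 kcal/mol.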